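`O=C(c1ccc([C:2]#[N+:6][S-:4])cc1)C(F)(F)F.C[CH:9]=[CH2:5]`

The bonds to make are C2-C5 and S4-C9, in the reaction `O=C(c1ccc([C:2]#[N+:6][S-:4])cc1)C(F)(F)F.C[CH:9]=[CH2:5]>>C[C@@H:9]1[S:4][N:6]=[C:2](c2ccc(C(=O)C(F)(F)F)cc2)[CH2:5]1`. Two other bonds change in the same step: C2-N6 starts as a triple bond and drops to a double bond, and C5-C9 starts as a double bond and drops to a single bond. No bond breaks outright, so nothing leaves and every atom of both starting molecules ends up in the product.

Take the left-hand molecule, `O=C(c1ccc([C:2]#[N+:6][S-:4])cc1)C(F)(F)F`. It is a nitrile sulfide: a chain of three atoms, C2, N6 and S4, with a formal plus on N6 and a formal minus on S4. C2 carries a benzene ring, and para to it that ring carries a trifluoromethyl ketone. The ketone and its trifluoromethyl group stand unchanged on both sides as drawn. The other molecule is propene, `[CH2:5]=[CH:9]C`. Its double bond is C5-C9: C5 is the methylene end, and C9 carries the methyl group.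

Now join them the way the product has it, `C[C@@H:9]1[S:4][N:6]=[C:2](c2ccc(C(=O)C(F)(F)F)cc2)[CH2:5]1`. C2 bonds to the methylene end C5, and S4 bonds to C9, the carbon with the methyl group. Walk round the ring: C9, S4, N6, C2, C5, and back to C9. The product ring holds five atoms: one sulfur, one nitrogen and three carbons. In all, it is built from three atoms of one molecule and two of the other. The sulfur-nitrogen bond stays in place, and the formal charges are gone: N6 and S4 are both neutral as drawn. C5 carries two hydrogens on both sides of the arrow, and C9 keeps its one hydrogen. C9 is now a stereocentre, with the methyl group, a hydrogen, S4 and C5 on it. As drawn, the methyl group ends up on the ring carbon next to sulfur, and the aryl group on the carbon next to nitrogen.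

How high is the barrier to this step?

Energies are electronic, at B3LYP-D3(BJ)/def2-SVP; the barrier is counted from the complex of the two partners; each number in a solvent rests on single points at the gas-phase geometries and is set against the gas phase; 0.5 kcal/mol or less counts as about the same. For the step as drawn, the calculation finds a barrier of 10.6 kcal/mol in the gas phase. In the conductor-like model acetonitrile raises the barrier by 0.6 kcal/mol and toluene raises it by 0.3 kcal/mol: the second counts as about the same as in the gas phase. In SMD acetonitrile raises the barrier by 0.6 kcal/mol and toluene raises it by 0.5 kcal/mol: the second counts as about the same as in the gas phase. For each solvent the two continuum models, the conductor-like one and SMD, give barriers within 0.5 kcal/mol of each other. Charges are IAO charges. The labelled atoms are C2, N6 and S4 of the nitrile sulfide and C5 and C9 of propene, and at them C2-C5 and S4-C9 form, C2-N6 drops to a double bond and C5-C9 drops to a single bond. Signs aside, the labelled atoms bear about as much charge at the transition state as at the reactant end of the path. In every 100 steps computed alike whose labelled atoms bear about as much charge, signs aside, at the transition state, acetonitrile in the conductor-like model lowers the barrier in 46, raises it in 18 and leaves it about the same in 36: this step belongs to the 18 with the higher barrier; in SMD acetonitrile raises this step's barrier.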